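In `CC(C)(C)[C:4]1=[CH:5][CH2:2][O:7][C:9](=O)[CH2:3]1>>CC(C)(C)[C:4]([CH:5]=[CH2:2])=[CH2:3].O=[C:9]=[O:7]` a tert-butyl group sits on C4, the one reacting atom that bears a carbon group outside the ring. C5, joined to C4 by the drawn double bond, bears one hydrogen. C2 and C3 are methylene carbons, each with two hydrogens. C2 stands between C5 and O7, and C3 stands between C4 and C9. C9 bears a carbonyl oxygen beside the ring oxygen O7, so C9 and O7 belong to one ester group. No other substituent stands on any of these atoms.

What are the molecules on the two sides? The reactant `CC(C)(C)[C:4]1=[CH:5][CH2:2][O:7][C:9](=O)[CH2:3]1` holds a ring of six atoms, which runs C4, C5, C2, O7, C9, C3 and back to C4. It has one carbon-carbon double bond in the ring and one carbonyl group on it. On the other side stand two molecules: the diene `C=CC(=C)C(C)(C)C` and carbon dioxide, `O=C=O`.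

The step drawn here, read from left to right, is a retro-hetero-Diels-Alder loss of carbon dioxide from a 3,6-dihydro-2-pyranone to a diene.

Which bonds are lost? Two bonds break: C3-C9 and C2-O7. Both are ring bonds, and they lie on opposite sides of the ester group, so the ring is cut in two places and one molecule gives two. No new bond forms between atoms that were apart in the reactant.

What becomes of the ring bonds that stay? C3-C4 rises to a double bond. C5-C2 rises to a double bond. O7-C9 rises to a double bond. C4-C5, the double bond of the reactant, drops to a single bond.

Where do the groups stand in the diene? The chain of the diene runs C3, C4, C5, C2, with a methylene end at C3 and another at C2. The tert-butyl group stays on C4, an inner carbon of that chain, and C5, the other inner carbon, keeps its one hydrogen.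

Where does the ester group go? C9 leaves the ring with O7 and the carbonyl oxygen, and these three atoms make up the carbon dioxide. Every hydrogen stays on the carbon that bears it in the reactant, and the list of changing bonds holds no bond to hydrogen.

At B3LYP-D3(BJ)/def2-SVP in the gas phase: electronic energies, counted from the minimum at the reactant end of the path; a bond's progress is the share made of its change in Wiberg bond order between the path's two ends.

38.3 kcal/mol up to the saddle point, +2.3 kcal/mol from end to end of the path.

At the saddle point C3-C9 measures 1.75 Å (bond order 0.64) and C2-O7 measures 2.25 Å (bond order 0.25).

At the saddle point the two breaking bonds have come 53% of their way on the mean; its class, 409 steps computed alike, has a median of 53%, with eight of ten from 50% to 56%: this step lies inside that span.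

Halved at the median of their reaction energies, -0.4 kcal/mol, these steps show a median of 53% at the saddle points of the half with the lower reaction energies and of 54% in the other half: within a point of each other: in this class the two halves do not part; this step is of the half with the higher reaction energies.

Beside two other classes computed alike, from the most downhill on, each with its median reaction energy and the median of how far the bonds have come at its saddle points: a 1,3-dipolar cycloaddition of an azomethine imine to an alkyne, 57 steps: -58.7 kcal/mol, 24%; a 1,3-dipolar cycloaddition of a diazo compound to an alkene, 657 steps: -23.3 kcal/mol, 34%; this step's class, 409 steps: -0.4 kcal/mol, 53%.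

Of every 100 steps of this step's class 0 have the bond in C3-C9's place further along at the saddle point, 100 the one in C2-O7's place, and in 0 the two are level or no call can be made; in this step C2-O7 is the further along.

A next step of this step's class has 3 points to allow for around the class's median: eight of ten or more of its steps keep within that. At the more reliable ωB97M-V/def2-TZVP the median reaction energy for the 1,3-dipolar cycloaddition of a diazo compound to an alkene would be about -31 kcal/mol in place of -23.3 kcal/mol.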